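`Fc1cccc([C:7]#[N+:4][O-:2])c1.C[C:6]1=[CH:9]C1`

Five atoms carry all the change at the saddle point: O2, N4 and C7 of the nitrile oxide, and C6 and C9 of the small ring alkene, joined there in a ring of five reacting atoms. The first molecule, `Fc1cccc([C:7]#[N+:4][O-:2])c1`, has the chain of C7, N4 and O2 hanging on a fluorophenyl ring, with a formal plus on N4 and a formal minus on O2. The second, `C[C:6]1=[CH:9]C1`, is a cyclopropene whose double bond links C6, which bears the methyl group, and C9, which bears a hydrogen.

Reading the product `C[C@@:6]12C[C@@H:9]1[C:7](c1cccc(F)c1)=[N:4][O:2]2` against these two tells what has to happen. C7-C9 forms and O2-C6 forms. C7-N4 drops to a double bond, and C9-C6 drops to a single bond. The three-membered ring stays in place and now shares its C6 and C9 edge with the new heterocycle.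

How high is the climb to that saddle point, and how does the number depend on the level named beside it? A word on conventions comes in here: unless something else is named, an energy here is an electronic energy at B3LYP-D3(BJ)/def2-SVP in the gas phase, and a barrier is counted from the separated molecules. All the structures come from an optimisation at B3LYP-D3(BJ)/def2-SVP, and every other level is a single point on those structures.

For the geometry's own level the result is a 5.6 kcal/mol barrier in electronic energy above the separated molecules at B3LYP-D3(BJ)/def2-SVP in the gas phase, and the product side comes with a reaction energy of -69.0 kcal/mol in electronic energy between the separate, relaxed molecules of the two sides at B3LYP-D3(BJ)/def2-SVP in the gas phase.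

Take next the level that shares its name up to the basis set. It yields a 4.4 kcal/mol barrier in electronic energy above the separated molecules at B3LYP-D3(BJ)/6-31G(d)//B3LYP-D3(BJ)/def2-SVP in the gas phase; going from B3LYP-D3(BJ)/def2-SVP to B3LYP-D3(BJ)/6-31G(d)//B3LYP-D3(BJ)/def2-SVP, in electronic energy in the gas phase, lowers the barrier, counted from the separated molecules, by 1.2 kcal/mol.

With the same basis set name comes the next level, and the calculation returns a 9.0 kcal/mol barrier in electronic energy above the separated molecules at M06-2X/6-31G(d)//B3LYP-D3(BJ)/def2-SVP in the gas phase. Against the geometry's own level, going from B3LYP-D3(BJ)/def2-SVP to M06-2X/6-31G(d)//B3LYP-D3(BJ)/def2-SVP, in electronic energy in the gas phase, raises the barrier, counted from the separated molecules, by 3.4 kcal/mol.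

What does the remaining level say? Its single point has an 8.0 kcal/mol barrier in electronic energy above the separated molecules at PBE0-D3(BJ)/def2-TZVP//B3LYP-D3(BJ)/def2-SVP in the gas phase. Here going from B3LYP-D3(BJ)/def2-SVP to PBE0-D3(BJ)/def2-TZVP//B3LYP-D3(BJ)/def2-SVP, in electronic energy in the gas phase, raises the barrier, counted from the separated molecules, by 2.4 kcal/mol. Outside that comparison, ωB97M-V/def2-TZVP, which benchmarks usually find more accurate, gives this step a reaction energy of -76.0 kcal/mol on the same geometries. ωB97M-V/def2-TZVP also gives this step a barrier of 9.6 kcal/mol, though it may overshoot there.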